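A: The bonds at stake stand in `Br[C:3]1=[C:7](c2ccccc2)[C@H:9]2CC[C@@H:6]1[C:1]2=[O:2]>>[O+:2]#[C-:1].Br[C:3]1=[CH:6]CC[CH:9]=[C:7]1c1ccccc1`: C6-C1 and C9-C1 have to break. C1 is held to the rest of the skeleton by those two bonds alone, and it carries O2 as a ketone.

B: Walk me round the skeleton. What sits where?

A: C6 and C9 are the bridgeheads. One bridge between them is C1 with its oxygen, another is a pair of methylene carbons, and the third is C3 and C7, joined by a drawn double bond. Bromine sits on C3, and the phenyl group sits on C7.

B: And once C1 has gone, what is left?

A: C1 departs with O2 as carbon monoxide, and C1-O2 rises to a triple bond. The six-membered ring of C3, C7, C9, C6 and the two methylene carbons remains. In that ring C6-C3 rises to a double bond, C7-C9 rises to a double bond, and C3-C7 drops to a single bond. Bromine and phenyl keep their places.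

B: Then how do we class it?

A: As drawn, from left to right, this step is a cheletropic loss of carbon monoxide from a cyclic ketone to a diene.

B: Where do the structures come from?

A: The saddle point and the minima on both sides were optimised at B3LYP-D3(BJ)/def2-SVP. Every other level here is a single point on those same structures.

B: Two questions are open, then. How high is the saddle point above the reactant, and how far does that number differ from one level to the next?

A: We need a convention for the energies. Unless something else is named, an energy here is an electronic energy at B3LYP-D3(BJ)/def2-SVP in the gas phase and a barrier is counted from the reactant at its lowest located minimum. I propose taking the shifts in the barrier ahead of the barriers themselves, one basis set after another within each functional.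

B: Agreed. What happens with the same functional and the other basis set?

A: Going from B3LYP-D3(BJ)/def2-SVP to B3LYP-D3(BJ)/def2-TZVP//B3LYP-D3(BJ)/def2-SVP, in electronic energy in the gas phase, lowers the barrier, counted from the reactant at its lowest located minimum, by 3.1 kcal/mol.

B: Now the other functional, at the basis set of the geometry.

A: Going from B3LYP-D3(BJ)/def2-SVP to PBE0-D3(BJ)/def2-SVP//B3LYP-D3(BJ)/def2-SVP, in electronic energy in the gas phase, raises the barrier, counted from the reactant at its lowest located minimum, by 6.8 kcal/mol.

B: And that functional with the other basis set?

A: Going from B3LYP-D3(BJ)/def2-SVP to PBE0-D3(BJ)/def2-TZVP//B3LYP-D3(BJ)/def2-SVP, in electronic energy in the gas phase, raises the barrier, counted from the reactant at its lowest located minimum, by 4.2 kcal/mol.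

B: One level remains, ωB97M-V/def2-TZVP. What does it do?

A: Going from B3LYP-D3(BJ)/def2-SVP to ωB97M-V/def2-TZVP//B3LYP-D3(BJ)/def2-SVP, in electronic energy in the gas phase, raises the barrier, counted from the reactant at its lowest located minimum, by 2.4 kcal/mol.

B: Those are differences. What are the barriers themselves, in the same order of levels?

A: For this saddle point, one set of structures, the saddle point and the minima on both sides as optimised at B3LYP-D3(BJ)/def2-SVP, gives a barrier in electronic energy above the reactant at its lowest located minimum in the gas phase of 36.5 kcal/mol at B3LYP-D3(BJ)/def2-SVP, 33.4 kcal/mol at B3LYP-D3(BJ)/def2-TZVP, 43.3 kcal/mol at PBE0-D3(BJ)/def2-SVP, 40.7 kcal/mol at PBE0-D3(BJ)/def2-TZVP and 38.9 kcal/mol at ωB97M-V/def2-TZVP.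

B: Now the far side of the path, with carbon monoxide and the diene as separate molecules. What does the step cost from end to end?

A: The geometry's own level gives a reaction energy that comes to 14.0 kcal/mol in electronic energy between the separate, relaxed molecules of the two sides at B3LYP-D3(BJ)/def2-SVP in the gas phase. Next in the same order stands a reaction energy that comes to 7.9 kcal/mol in electronic energy between the separate, relaxed molecules of the two sides at B3LYP-D3(BJ)/def2-TZVP//B3LYP-D3(BJ)/def2-SVP in the gas phase.

B: And the remaining levels?

A: The two with the other functional give a reaction energy that comes to 24.6 kcal/mol in electronic energy between the separate, relaxed molecules of the two sides at PBE0-D3(BJ)/def2-SVP//B3LYP-D3(BJ)/def2-SVP in the gas phase and a reaction energy that comes to 19.9 kcal/mol in electronic energy between the separate, relaxed molecules of the two sides at PBE0-D3(BJ)/def2-TZVP//B3LYP-D3(BJ)/def2-SVP in the gas phase. Then comes a reaction energy that comes to 9.6 kcal/mol in electronic energy between the separate, relaxed molecules of the two sides at ωB97M-V/def2-TZVP//B3LYP-D3(BJ)/def2-SVP in the gas phase.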